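`CC(=O)[CH:8]=[N+:5]=[N-:3].CC(C)C[C:7]#[CH:9]`

What does exchanging one group on a terminal alkyne do to its ring closure with `CC(=O)C=[N+]=[N-]`?

The single change sits on C7: the alkyne `CC(C)C[C:7]#[CH:9]` bears an isobutyl group there, and the alkyne `c1coc([C:7]#[CH:9])n1` bears an oxazol-2-yl group. Everything else is alike in the two members. The reaction of the isobutyl member is drawn as `CC(=O)[CH:8]=[N+:5]=[N-:3].CC(C)C[C:7]#[CH:9]>>CC(=O)[C@@H:8]1[N:5]=[N:3][CH:9]=[C:7]1CC(C)C`. Two bonds form, C8-C7 and N3-C9, and a ring closes. C8-N5 drops to a single bond, and C7-C9 drops to a double bond. The varied group therefore stands directly on an atom that receives a new bond, and C9, the other end of the triple bond, bears hydrogen in both members.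

This raises four questions. How high is the barrier in each member? How far have C8-C7 and N3-C9 come at each transition state? What charge sits on C7 and on C9 there? And where does each step end?

What follows is electronic energy at ωB97M-V/def2-TZVP on geometries from B3LYP-D3(BJ)/def2-SVP in the gas phase, with each barrier counted from the separated molecules, wherever nothing else is named. For the barrier, from the oxazol-2-yl member to the isobutyl member the barrier in electronic energy above the separated molecules at ωB97M-V/def2-TZVP//B3LYP-D3(BJ)/def2-SVP in the gas phase goes up by 2.1 kcal/mol, from 16.6 kcal/mol to 18.7 kcal/mol. A second pair of barriers comes from the calculation that supplied the geometries: the barrier in electronic energy above the separated molecules at B3LYP-D3(BJ)/def2-SVP in the gas phase for the oxazol-2-yl member, 12.8 kcal/mol, is lower than that for the isobutyl member, 14.1 kcal/mol.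

Now the two transition states. In each member the reacting atoms C8, N5, N3, C9 and C7 form a ring of five atoms, and the carbonyl group on C8 is s-trans, with its oxygen on the side of its bond to C8 away from the double bond C8-N5. The bond orders are of Wiberg's kind, in the IAO basis and the charges are IAO charges, at B3LYP-D3(BJ)/def2-SVP. Along the path, the transition state is early in both members. The two new bonds come next, in the isobutyl member to begin with: at the transition state of the isobutyl member, C8-C7 and N3-C9 are about equally far along. Set side by side, the two members are about the same in the mean share of their change in bond order that the two forming bonds have made, the charge on C8, the charge on N3 and the synchronicity, all at the transition state.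

That leaves the two alkyne carbons. C7 carries the varied group, and in the calculation the charge on C7 at the transition state of the isobutyl member, -0.03 e, is more positive than that at the transition state of the oxazol-2-yl member, -0.08 e. C9 is the carbon that bonds to N3, and there the charge on C9 at the transition state of the isobutyl member, -0.25 e, is more negative than that at the transition state of the oxazol-2-yl member, -0.21 e.

The step ends in the five-membered rings of `CC(=O)[C@@H]1N=NC=C1CC(C)C` and `CC(=O)[C@H]1N=NC=C1c1ncco1`. For these two products, the reaction energy in electronic energy between the separate, relaxed molecules of the two sides at ωB97M-V/def2-TZVP//B3LYP-D3(BJ)/def2-SVP in the gas phase for the oxazol-2-yl member, -53.2 kcal/mol, is lower than that for the isobutyl member, -49.6 kcal/mol.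

Does the charge on C9 at the transition state go along with the barrier in this pair?

In this pair the lower barrier in electronic energy above the separated molecules at ωB97M-V/def2-TZVP//B3LYP-D3(BJ)/def2-SVP in the gas phase goes with the less negative charge on C9 at the transition state.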